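Where on its path does the saddle point of this step lie, and where does that place the step among those of its class?

At the reactant end of the path, with every bond still as drawn, the molecule is `CCC(=O)[C:3]1=[CH:2][CH:4]=[CH:9][C@@H:8]1[SiH3:1]`. Its ring has five carbons, running C3, C2, C4, C9, C8 and back to C3. Two ring bonds are double, C3 to C2 and C4 to C9, and the bond between C2 and C4 is single. C8 is the one saturated ring carbon, and it carries one hydrogen and the silyl group, whose silicon is Si1 and which has three hydrogens of its own. C3 carries a propanoyl group, a carbonyl carbon with an ethyl chain on it, and it is the one ring carbon without a hydrogen. C2, C4 and C9 each carry one hydrogen. At the other end of the path stands `CCC(=O)[C:3]1=[CH:8][C@@H:9]([SiH3:1])[CH:4]=[CH:2]1`. The step drawn here, read from left to right, is a [1,5]-sigmatropic shift of a silyl group around a cyclopentadiene ring.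

The account of the step starts at silicon. Si1 leaves C8 and ends on C9, the neighbouring ring carbon on the side away from C3. One bond forms and one breaks: Si1-C9 is the new bond, and Si1-C8 is lost. The remaining four changes lie in the ring. C8-C3 rises to a double bond. C4-C2 rises to a double bond. C9-C4 drops to a single bond. C2-C3 drops to a single bond.

The product ring still has five carbons, and now C9 is the saturated one, with one hydrogen and the silyl group. C8 keeps its hydrogen and is now an alkene carbon, doubly bonded to C3. The hydrogens on C2, C4 and C9 also stay where they are. The propanoyl group stays on C3 throughout, so the carbonyl group is attached to a ring double bond at both ends of the path: that bond runs to C2 in the reactant and to C8 in the product. The silyl-bearing carbon is bonded to C3 in the reactant, and in the product C8 stands between the two. C8 is a stereocentre as drawn in the reactant, and C9 is one as drawn in the product.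

Energies are electronic, at B3LYP-D3(BJ)/def2-SVP in the gas phase, counted from the minimum at the reactant end of the path; how far a bond has come means the share made of its change in Wiberg bond order between the path's two ends. The barrier comes to 15.1 kcal/mol, the reaction energy to +3.9 kcal/mol. The saddle point in numbers: Si1-C9 2.15 Å (bond order 0.44) and Si1-C8 2.18 Å (bond order 0.40). There the two forming and breaking bonds have come 53% of their way on the mean; in its class, 152 steps computed alike, the median is 51% and eight of ten lie between 49% and 54%: this step lies at the upper edge of that span, within a point of its end. These steps split at their median reaction energy, +1.4 kcal/mol: the half with the lower reaction energies has its saddle points at a median of 50%, the other half at 52%: in this class the bonds have come less far at the saddle points of the steps with the lower reaction energies; this step is of the half with the higher reaction energies. Three classes, computed alike and ordered by their median reaction energies, each with that median and, behind it, the median of how far the bonds have come at its saddle points: 165 steps of the kind a Curtius rearrangement: -47.7 kcal/mol, 35%; 53 steps of the kind a [2+2] cycloaddition of a ketene with an alkene to a cyclobutanone: -28.4 kcal/mol, 41%; this step's own class, 152 steps: +1.4 kcal/mol, 51%. On a next step of this step's class allow for 3 points to either side of the class's median: eight of ten or more of its steps lie within that; less far the lower that next step's reaction energy. At the more reliable ωB97M-V/def2-TZVP the median reaction energy for the Curtius rearrangement would be about -56 kcal/mol in place of -47.7 kcal/mol.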